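Which bonds have to be made and broken in `COc1cccc([C:6](=[O:2])[SiH3:8])c1>>COc1cccc([C:6][O:2][SiH3:8])c1`?

Si8-O2 is the bond that has to be made, and Si8-C6 is the bond that has to be broken.

As drawn, from left to right, this step is a 1,2-shift of silicon from carbon to oxygen in an acylsilane.

Take the left side of the arrow. The reactant is built on a benzene ring of six carbons with two substituents, which stand meta to each other. One is a methoxy group, whose oxygen is bonded to a ring carbon and to a methyl carbon. The other is the acyl carbon C6. In the reactant, C6 has three partners: a ring carbon, O2 through a double bond, and Si8. Si8 carries three hydrogens, and O2 has C6 as its one neighbour.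

Now take the right side of the arrow. The product is a carbene: C6 is drawn with two bonds, one to a ring carbon and one to O2, and it bears no hydrogen. O2 now has two neighbours, C6 and Si8, and stands as an oxygen bridge between carbon and silicon. C6-O2 drops to a single bond. Both molecules are neutral as drawn, and no atom in either carries a formal charge.

By reaction energy is meant the difference between the reactant and the product, each at its lowest located minimum; only the level of the energy changes: the geometries are those of B3LYP-D3(BJ)/def2-SVP; all energies are electronic energies in the gas phase.

This step's reaction energy reads 32.6 kcal/mol at B3LYP/def2-SVP and 34.4 kcal/mol at B3LYP-D3(BJ)/def2-SVP: a shift of +1.8 kcal/mol.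

Among the 105 steps counted for this class, the median shift is +1.8 kcal/mol and eight of ten fall between +0.9 kcal/mol and +2.8 kcal/mol; this step is among those counted and lies inside that span.

For a further step of this class, the estimate of the reaction energy at B3LYP-D3(BJ)/def2-SVP is the value at B3LYP/def2-SVP plus 1.8 kcal/mol; the margin is 1.0 kcal/mol, that span's farthest reach from its median; what the margin covers is the shift's spread among the counted steps, not the error of either level.

On this step 32.6 kcal/mol plus 1.8 kcal/mol gives 34.4 kcal/mol, which is the value computed at B3LYP-D3(BJ)/def2-SVP to the tenth.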